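`FC(F)[CH2:7][OH:9].C/[N:5]=[CH:6]/CC(F)F`

Two molecules, and I read the groups first. C7 bears the hydroxyl group O9-H9, a difluoromethyl group and H7. The partner is an imine. N5 bears a methyl group. C6 bears a difluoroethyl group. C6-N5 is the double bond.

Here is the reaction as drawn: `FC(F)[CH2:7][OH:9].C/[N:5]=[CH:6]/CC(F)F>>FC(F)[CH:7]=[O:9].C[NH:5][CH2:6]CC(F)F`.

The step drawn here, read from left to right, is an uncatalysed transfer of two hydrogens from an alcohol to an imine.

Now the bonds. H7-C6 forms and H9-N5 forms. H7-C7 breaks and O9-H9 breaks. C7-O9 rises to a double bond. C6-N5 drops to a single bond. That is my inventory, and I commit to it.

Next, the forecaster's line of thought. The forecaster reasoned that the difluoromethyl group on C7 would make H7 a poorer hydride. The forecaster argued that without acid or metal the hydride transfer would have only the protonation of N5 to drive it. The forecaster concluded that the barrier should stand above that of a simple alkyl alcohol. The forecaster thought the light proton would move easily between O9 and N5. The O9-H9 change should then come before the H7-C6 change. The transition state should be central. The path should show two stages passing through one saddle.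

I go along the path now. I need one convention for energies. Unless something else is named, an energy here is an electronic energy at B3LYP-D3(BJ)/def2-SVP in the gas phase and a barrier is counted from the complex of the two partners. I need one for bonds too. The charges are IAO charges and the bond orders are of Wiberg's kind, in the IAO basis.

I look at H9 between O9 and N5, and at H7 on C7. 4% of the way along the stretch of the path in which the bonds change, the electronic energy at B3LYP-D3(BJ)/def2-SVP in the gas phase lies 18.5 kcal/mol above the complex of the two partners; H7-C6 measures 1.88 Å (bond order 0.05), H9-N5 measures 1.57 Å (0.18), H7-C7 measures 1.10 Å (0.87), O9-H9 measures 1.00 Å (0.70).

Where does the transition state lie? 45% of the stretch of the path in which the bonds change lies before the transition state.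

How far have the bonds moved at that saddle? The blind forecast that the transition state would be central holds: the four forming and breaking bonds have made 53% of their change in bond order at the transition state, on average: by that measure (under 40% early, over 60% late) it is central; where it lies on the way, in per cent of the stretch, is another measure.

Do the bonds change together or one after the other? Along the path H7-C6 lags behind H9-N5. I check the two bonds that break as well. Along the path O9-H9 changes before H7-C7.

The blind forecast that O9-H9 would change before H7-C6 along the path stays open: the calculation does not settle it.

As for the shape of the path, the forecast that the path would run in two stages does not hold: along the path the bonds change in one stage.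

Now the height of the saddle. One figure is a barrier of 40.2 kcal/mol in electronic energy above the complex of the two partners at ωB97M-V/def2-TZVP//B3LYP-D3(BJ)/def2-SVP in the gas phase. The path's own figure is a barrier of 34.2 kcal/mol in electronic energy above the complex of the two partners at B3LYP-D3(BJ)/def2-SVP in the gas phase. The blind forecast of 33.0 kcal/mol for the barrier in electronic energy above the complex of the two partners at B3LYP-D3(BJ)/def2-SVP in the gas phase turned out 1.2 kcal/mol too low, which counts as a hit.

I turn to H7 between C7 and C6, and to O9 and H9. 77% of the way along the stretch of the path in which the bonds change, the electronic energy at B3LYP-D3(BJ)/def2-SVP in the gas phase lies 21.9 kcal/mol above the complex of the two partners; H7-C6 measures 1.15 Å (bond order 0.78), H9-N5 measures 1.02 Å (0.83), H7-C7 measures 1.71 Å (0.13), O9-H9 measures 1.73 Å (0.07).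

The path goes on beyond the point at 77% of that stretch: the energy there is still 10.6 kcal/mol above the minimum at the product end of the path. Then comes a reaction energy that comes to 11.3 kcal/mol in electronic energy between the minima at the two ends of the path at B3LYP-D3(BJ)/def2-SVP in the gas phase.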